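The bonds to be made in `CC(=O)/[CH:6]=[N+:4](/C)[O-:2].O=[N+]([O-])[C:8]1=[CH:1]CCC1>>CC(=O)[C@@H:6]1[N:4](C)[O:2][C@@:8]2([N+](=O)[O-])CCC[C@@H:1]12` are C6-C1 and O2-C8. No bond is drawn as broken outright. C6-N4 drops to a single bond. C1-C8 drops to a single bond as well. C8 carries the nitro group and C6 the acetyl group, and C6, N4, O2, C8 and C1 stand in a five-membered ring of the product.

The step drawn here, read from left to right, is a 1,3-dipolar cycloaddition of a nitrone to an alkene. The ring that holds the reacting double bond sits under the dipole's middle atom, and the group on that ring's reacting carbon points away from that atom.

What has to be known about the structures themselves? The saddle point and the minima on both sides were optimised at B3LYP-D3(BJ)/def2-SVP, and every other level here is a single point on those geometries. At the saddle point the reacting atoms form a ring of five atoms. How high is the barrier at the geometry's own level, and what does each other level make of the same saddle point?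

One convention comes first: unless something else is named, barriers are counted from the separated molecules and given in electronic energy, in the gas phase, at B3LYP-D3(BJ)/def2-SVP. The geometry's own level assigns the step a barrier of 6.8 kcal/mol at B3LYP-D3(BJ)/def2-SVP in the gas phase, in electronic energy, above the separated molecules. Can one number be trusted alone? The first single point to examine gives a barrier of 17.8 kcal/mol at B3LYP/def2-SVP//B3LYP-D3(BJ)/def2-SVP in the gas phase, in electronic energy, above the separated molecules. A change of basis set brings a barrier of 8.0 kcal/mol at B3LYP-D3(BJ)/6-31G(d)//B3LYP-D3(BJ)/def2-SVP in the gas phase, in electronic energy, above the separated molecules. Keeping that basis set, the calculation reports a barrier of 9.6 kcal/mol at M06-2X/6-31G(d)//B3LYP-D3(BJ)/def2-SVP in the gas phase, in electronic energy, above the separated molecules. Of the two remaining levels, the first yields a barrier of 13.0 kcal/mol at ωB97M-V/def2-TZVP//B3LYP-D3(BJ)/def2-SVP in the gas phase, in electronic energy, above the separated molecules. The second yields a barrier of 15.2 kcal/mol at ωB97X-D/def2-TZVP//B3LYP-D3(BJ)/def2-SVP in the gas phase, in electronic energy, above the separated molecules.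

The barrier leaves one thing open: where does the product side stand against the separated molecules? The geometry's own level has a reaction energy of -33.1 kcal/mol at B3LYP-D3(BJ)/def2-SVP in the gas phase, in electronic energy, between the separate, relaxed molecules of the two sides. The single points begin with a reaction energy of -23.5 kcal/mol at B3LYP/def2-SVP//B3LYP-D3(BJ)/def2-SVP in the gas phase, in electronic energy, between the separate, relaxed molecules of the two sides, and next comes a reaction energy of -32.8 kcal/mol at B3LYP-D3(BJ)/6-31G(d)//B3LYP-D3(BJ)/def2-SVP in the gas phase, in electronic energy, between the separate, relaxed molecules of the two sides. Then stand a reaction energy of -43.0 kcal/mol at M06-2X/6-31G(d)//B3LYP-D3(BJ)/def2-SVP in the gas phase, in electronic energy, between the separate, relaxed molecules of the two sides and a reaction energy of -40.1 kcal/mol at ωB97M-V/def2-TZVP//B3LYP-D3(BJ)/def2-SVP in the gas phase, in electronic energy, between the separate, relaxed molecules of the two sides. The series closes with a reaction energy of -34.8 kcal/mol at ωB97X-D/def2-TZVP//B3LYP-D3(BJ)/def2-SVP in the gas phase, in electronic energy, between the separate, relaxed molecules of the two sides.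

Back to the barrier: in which direction, and by how much, does each level differ from the geometry's own? Taking the levels as before, set against B3LYP-D3(BJ)/def2-SVP, B3LYP/def2-SVP//B3LYP-D3(BJ)/def2-SVP raises the barrier, counted from the separated molecules, by 11.0 kcal/mol; both barriers are in electronic energy in the gas phase. For the next single point, set against B3LYP-D3(BJ)/def2-SVP, B3LYP-D3(BJ)/6-31G(d)//B3LYP-D3(BJ)/def2-SVP raises the barrier, counted from the separated molecules, by 1.2 kcal/mol; both barriers are in electronic energy in the gas phase. On the same basis set, set against B3LYP-D3(BJ)/def2-SVP, M06-2X/6-31G(d)//B3LYP-D3(BJ)/def2-SVP raises the barrier, counted from the separated molecules, by 2.8 kcal/mol; both barriers are in electronic energy in the gas phase. Then, set against B3LYP-D3(BJ)/def2-SVP, ωB97M-V/def2-TZVP//B3LYP-D3(BJ)/def2-SVP raises the barrier, counted from the separated molecules, by 6.2 kcal/mol; both barriers are in electronic energy in the gas phase. Finally, set against B3LYP-D3(BJ)/def2-SVP, ωB97X-D/def2-TZVP//B3LYP-D3(BJ)/def2-SVP raises the barrier, counted from the separated molecules, by 8.4 kcal/mol; both barriers are in electronic energy in the gas phase.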